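`CC[C:4]#[N+:9][CH2-:3].COB(OC)[C:7]#[CH:5]`

An ethyl group sits on C4 of the nitrile ylide `CC[C:4]#[N+:9][CH2-:3]`. As drawn, C4 is joined to N9 by a triple bond, and N9 is joined by a single bond to the methylene end C3, which carries two hydrogens. N9 bears the positive formal charge and C3 the negative one. In the alkyne `COB(OC)[C:7]#[CH:5]`, C7 carries a boron atom with two methoxy groups, each attached to boron through its oxygen, while C5, the other end of the triple bond, carries one hydrogen. The step links these two molecules into one product: `CC[C:4]#[N+:9][CH2-:3].COB(OC)[C:7]#[CH:5]>>CC[C:4]1=[N:9][CH2:3][C:7](B(OC)OC)=[CH:5]1`. As drawn, from left to right, this step is a 1,3-dipolar cycloaddition of a nitrile ylide to an alkyne.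

Two bonds form in this step, both between carbon atoms. C4-C5 joins the ethyl-bearing carbon of the ylide to the hydrogen-bearing carbon of the alkyne, and C3-C7 joins the methylene end of the ylide to the boron-bearing carbon of the alkyne. Each end of the alkyne thus takes one new bond, and on the ylide the new bonds land on the two carbons flanking N9. C4-N9 drops to a double bond, and C5-C7 drops to a double bond. Nothing leaves: every atom of the two reactants stands in `CC[C:4]1=[N:9][CH2:3][C:7](B(OC)OC)=[CH:5]1`. In this product C4 bears the ethyl group and is joined to N9 and C5. C5 still carries its hydrogen, and C7 still carries the boron atom with its two methoxy groups. C3 keeps its two hydrogens and now stands between N9 and C7. N9 carries no substituent beyond C3 and C4. The ethyl group and the boron group both stand outside the ring made up of N9, C3, C7, C5 and C4, and the drawn product has no formal charges. At the saddle point the reacting atoms form a ring of five atoms.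

At B3LYP-D3(BJ)/def2-SVP in the gas phase: electronic energies, counted from the complex of the two partners; a bond's progress is the share made of its change in Wiberg bond order between the path's two ends. The barrier comes to 4.1 kcal/mol, the reaction energy to -84.1 kcal/mol. At the saddle point C4-C5 measures 2.33 Å (bond order 0.23) and C3-C7 measures 2.78 Å (bond order 0.12). At the saddle point the two forming bonds have come 15% of their way on the mean; its class, 46 steps computed alike, has a median of 16%, with eight of ten from 14% to 20%: this step lies at the lower edge of that span. Up to a reaction energy of -91.5 kcal/mol, their median, these steps make up the more downhill half, with saddle points at a median of 16%; the other half at 17%: in this class the two halves do not part clearly; this step is of the less downhill half. Taken class by class, 87 classes computed alike: the classes' saddle points lie at a median of 27% in the third with the most downhill median reaction energies (-107.9 kcal/mol to -31.5 kcal/mol), 39% in the middle third, 51% in the third at the uphill end (-9.5 kcal/mol to +39.7 kcal/mol); this step's class, at -91.5 kcal/mol, belongs to the first third; for related steps textbooks know this direction, the more downhill the earlier the saddle point, as the Hammond postulate.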